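What could the forecaster see, and what was hidden from it? It saw the reactant `C=[C:1](C)[CH2:6][NH:5]/[N:7]=[N:2]/C` and the product `C=[C:1](C)[N:2](C)/[N:7]=[NH+:5]\[CH2-:6]`, the bonds that change, the level and the medium. It saw no energy, no distance and no bond order from the calculation.

What do the drawn structures say by themselves? C1 is the inner alkene carbon, and it carries a methyl group and the terminal methylene. In the reactant C1 is joined to C6, and the chain then runs from C6 to N5, to N7 and to N2, which bears a methyl group. In the product C1 sits on N2. The C1-N2 bond forms, and the C6-C1 bond breaks. The product is drawn with a formal negative charge on C6 and a formal positive charge on N5.

How did the reasoning run from there? The forecaster pictured C1 bridging the two ends of the chain, partly bonded to both C6 and N2 at once. It reasoned that an alkene carbon would have to bridge through its pi system while keeping its double bond, and it expected this to be geometrically awkward. The forecaster judged, probably wrongly, that the electron pair left on C6 would be only weakly stabilised by the neighbouring N5; in the product that pair is delocalised into the N5-N7 double bond. It thought that separating charge in the gas phase should be costly, so the step should be strongly uphill. The forecaster concluded that the barrier would be very high. It inferred that the transition state should look like the product. The new bond to N2 was expected to stand near a stretched single bond, and the old bond to C6 was expected to be stretched beyond a normal bond.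

What has to be known to begin with? Whether the rearrangement runs through a single saddle point at all. According to the calculation, the path has a single stage, and the saddle point has a single imaginary frequency of 515i cm-1.

Where does the migrating carbon stand there? Take the new bond. The optimised saddle point has C1-N2 at 1.59 Å at the transition state, against C1-N2 at 1.40 Å at the product end of the path. On this distance, the blind forecast of 1.85 Å for C1-N2 at the transition state was 0.26 Å too long.

And the bond that is given up? It starts with C6-C1 at 1.52 Å at the reactant end of the path, and the saddle point shows C6-C1 at 2.00 Å at the transition state. The forecast of 2.15 Å for C6-C1 was 0.15 Å too long, which counts as a hit.

Which of the two stretches carries the motion over the top? In the computed mode, of the stretching of the two forming and breaking bonds in the imaginary mode, C6-C1 makes up 93%.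

Distances alone say nothing about how much bonding is there, and for that a convention is needed: charges are IAO charges and bond orders are Wiberg bond orders in the IAO basis. The electronic structure at the saddle point has a bond order of 0.80 for C1-N2 at the transition state and a bond order of 0.48 for C6-C1. Counted as progress, C1-N2 has covered 72% of the way to its product bond order, while C6-C1 has covered 52% of the way to its product bond order. The chain between the two ends takes part as well, with a bond order of 1.15 for C6-N5 and a bond order of 1.25 for N7-N2. What of the carbon that is drawn as an anion in the product? The analysis finds C6 with a charge of -0.16 e at the reactant end of the path and C6 with a charge of -0.31 e at the transition state.

How far along the whole change does the saddle point lie? The answer comes from both bonds: on average the two forming and breaking bonds stand at 62% of their change in bond order. As to its place on the path, the blind forecast that the transition state would be late holds: the transition state is late.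

Only now do the energies come in, and they need their convention too: the level is B3LYP-D3(BJ)/def2-SVP in the gas phase and the energies are given in electronic energy, unless something else is named; a barrier is counted from the minimum at the reactant end of the path. What separates the two ends? The calculation finds a 26.8 kcal/mol reaction energy in electronic energy between the minima at the two ends of the path at B3LYP-D3(BJ)/def2-SVP in the gas phase. How high is the climb, and does the figure depend on the functional? Single points on the same geometries yield a barrier in electronic energy above the minimum at the reactant end of the path at M06-2X/def2-TZVP//B3LYP-D3(BJ)/def2-SVP in the gas phase that comes to 61.3 kcal/mol. A second check gives a barrier in electronic energy above the minimum at the reactant end of the path at ωB97M-V/def2-TZVP//B3LYP-D3(BJ)/def2-SVP in the gas phase that comes to 62.8 kcal/mol. The geometry's own level has a barrier in electronic energy above the minimum at the reactant end of the path at B3LYP-D3(BJ)/def2-SVP in the gas phase that comes to 56.5 kcal/mol. For that quantity, the blind forecast of 55.0 kcal/mol for the barrier in electronic energy above the minimum at the reactant end of the path at B3LYP-D3(BJ)/def2-SVP in the gas phase was 1.5 kcal/mol too low, which counts as a hit.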